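`C[N:3]=[N+:7]=[N-:6].Fc1cc(F)cc([C:2]#[CH:4])c1>>C[n:3]1[n:7][n:6][c:2](-c2cc(F)cc(F)c2)[cH:4]1`

`C[N:3]=[N+:7]=[N-:6].Fc1c(F)c(F)c([C:2]#[CH:4])c(F)c1F>>C[n:3]1[n:7][n:6][c:2](-c2c(F)c(F)c(F)c(F)c2F)[cH:4]1`

As drawn, from left to right, either reaction is a 1,3-dipolar cycloaddition of an azide to an alkyne.

The single change between the two structures lies on the benzene ring of the alkyne. In the 3,5-difluorophenyl member that ring carries fluorine on two carbons, meta to the alkyne, and hydrogen at both ortho positions and the para position. In the pentafluorophenyl member fluorine stands at all five of these positions. Everything else in the two drawings is identical.

The azide partner is methyl azide in both members. Its methyl group sits on N3, and the chain runs from N3 through N7, which bears the formal plus charge, to N6, which bears the formal minus charge. The other partner is a terminal alkyne: C4 carries a hydrogen, and C2 carries the fluorinated ring. That ring is therefore the group on C2, an atom that gains a bond, while the fluorines themselves lie further off, out on the ring.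

Two bonds form, N3-C4 and N6-C2, and no bond breaks as drawn. N3-N7, N7-N6 and C4-C2 all stay in place as bonds of the new ring.

Each product is a triazole, a ring of five atoms made of three nitrogens and two carbons. Its methyl group stands on N3, its hydrogen on C4 and its fluorinated ring on C2.

The barriers are given in electronic energy, all of them at B3LYP-D3(BJ)/def2-SVP; no structure is optimised anew in the solvent model: the geometries are the gas-phase ones; no lower barrier is named where the two lie within 1.0 kcal/mol; a barrier means, for both members, the height above the separated molecules.

The 3,5-difluorophenyl member's barrier stands at 14.5 kcal/mol and the pentafluorophenyl member's at 13.5 kcal/mol in the gas phase, a gap of 1.0 kcal/mol: too close to call.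

For the 3,5-difluorophenyl member the barrier in a conductor-like polarizable continuum model of toluene is 15.4 kcal/mol, for the pentafluorophenyl member it is 14.2 kcal/mol; the gap is 1.2 kcal/mol, and the lower barrier is the pentafluorophenyl member's.

From the gas phase to the conductor-like model of toluene the 3,5-difluorophenyl member's barrier moves by +0.9 kcal/mol and the pentafluorophenyl member's by +0.7 kcal/mol; the pentafluorophenyl member's barrier less the 3,5-difluorophenyl member's makes a gap of -1.0 kcal/mol before the change and of -1.2 kcal/mol after, a move of 0.2 kcal/mol.

Among 420 counted pairs that 327 reactions of the class form, a barrier's move has a median size of 1.2 kcal/mol, a gap's move one of 0.2 kcal/mol, and eight of ten gaps move by no more than 0.5 kcal/mol; where the gap is called in the gas phase, in 226 pairs, the order holds in the conductor-like model of toluene in 201, turns in none and is too close to call in 25; this pair is among those counted.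

Should a further pair of this class come up, take the gap in the gas phase as the estimate of the gap in the conductor-like model of toluene, usually to within 0.5 kcal/mol; a single barrier is another matter: its median move, 1.2 kcal/mol, is at least twice the gap's, 0.2 kcal/mol; what is counted is what the change of medium does to a pair's gap, not the error of the continuum model.

Worked on this pair: a move of 0.2 kcal/mol, within the allowance of 0.5 kcal/mol; and an order that cannot be called in the gas phase is called in the conductor-like model of toluene: the lower barrier is the pentafluorophenyl member's.

How often such an estimate holds was counted on some computed cases of the class; for further cases it may hold less often.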